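Start with what is drawn. The reactant `N/C([N:4]=[O:3])=[C:5](\N)[CH3:2]` is a short chain: C5 carries an amino group and the methyl carbon C2, and it is doubly bonded to a carbon that bears a second amino group and the nitroso group, N4 doubly bonded to O3. In the product `NC([N:4]([O-:3])[CH3:2])=[C:5]=[NH2+]` the methyl group stands on N4, O3 is drawn with a negative charge, and C5 has become the middle atom of a cumulated unit that ends in a positively charged nitrogen. So C2-C5 breaks and C2-N4 forms, and the methyl group crosses over one intervening carbon. In the drawing N4-O3 drops to a single bond.

From the structures alone, the forecaster reasoned that a saturated carbon would have to bridge C5 and N4 in a tight cyclic arrangement while keeping its three hydrogens. It reasoned that the amino group on C5 and the nitroso oxygen would help only in part. The forecaster thought the charge-separated product should sit above the neutral reactant, and it therefore expected a high barrier. The forecaster argued that such a product should pull the transition state toward its own end of the path, so it expected a late one. It expected the methyl group to loosen from C5 and only then to settle on N4, so that C2-C5 would change before C2-N4. The forecaster pictured a single continuous motion over one saddle, and it expected no intermediate and no second phase.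

Now to the computed path. Two conventions are needed for it: the level is B3LYP-D3(BJ)/def2-SVP in the gas phase and the energies are given in electronic energy, unless something else is named; a barrier is counted from the minimum at the reactant end of the path. Also, bond orders are Wiberg bond orders in the IAO basis.

What to look at on the way up is the methyl carbon and its two partners, C5 and N4. In the calculation, at 26% of the stretch of the path in which the bonds change the electronic energy at B3LYP-D3(BJ)/def2-SVP in the gas phase is 67.3 kcal/mol above the minimum at the reactant end of the path, with C2-N4 at 2.23 Å (bond order 0.11), C2-C5 at 1.97 Å (0.79).

Where on this path does the saddle point sit? The transition state lies at 52% of the stretch of the path in which the bonds change. On its position, then: the blind forecast that the transition state would be late does not hold: judged by how far the bond changes have come, the transition state is central.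

How high is it? The top of this path corresponds to a barrier in electronic energy above the minimum at the reactant end of the path at B3LYP-D3(BJ)/def2-SVP in the gas phase that comes to 81.8 kcal/mol. A single-point energy on the same geometries leads to a barrier in electronic energy above the minimum at the reactant end of the path at ωB97M-V/def2-TZVP//B3LYP-D3(BJ)/def2-SVP in the gas phase that comes to 86.8 kcal/mol. As for the height, the blind forecast of 52.0 kcal/mol for the barrier in electronic energy above the minimum at the reactant end of the path at B3LYP-D3(BJ)/def2-SVP in the gas phase lies 29.8 kcal/mol under the calculated value.

Next comes the question of how the two bond changes are spread over the path. For the breaking bond, C2-C5 reaches half of its change at 44% of the stretch of the path in which the bonds change. For the forming bond, C2-N4 reaches half of its change at 59% of that stretch. Turning to the sequence: the blind forecast that C2-C5 would change before C2-N4 along the path has the numbers leaning its way: they put C2-C5 ahead, though not by enough on every measure for a firm call. The forecast that the path would run in one stage holds: along the path the bonds change in one stage.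

Beyond the saddle the thing to check is where the methyl carbon stands once it is close to N4, and what energy the molecule has there. Near the product end, at 96% of the stretch of the path in which the bonds change the electronic energy at B3LYP-D3(BJ)/def2-SVP in the gas phase is 54.3 kcal/mol above the minimum at the reactant end of the path, with C2-N4 at 1.64 Å (bond order 0.85), C2-C5 at 2.47 Å (0.04).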